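What can be read off before any number is known? Both reactants, `C[C@H:1]1[CH:6]=[C:4](C[Si](C)(C)C)[O:5]1` and `CC(=O)N(C)[C:4]1=[CH:6][C@@H:1](C)[O:5]1`, are drawn as four-membered rings with one oxygen in the ring. In each, C1 carries a methyl group and a hydrogen, C6 carries a hydrogen, and C4 carries the group that varies: (trimethylsilyl)methyl in one member, acetyl(methyl)amino in the other. The products, `C/[CH:1]=[CH:6]/[C:4](=[O:5])C[Si](C)(C)C` and `C/[CH:1]=[CH:6]/[C:4](=[O:5])N(C)C(C)=O`, are open chains. To reach them, O5-C1 breaks, O5-C4 rises to a double bond, C6-C1 rises to a double bond and C4-C6 drops to a single bond. The one change stands directly on a reacting atom: C4 is an end of both O5-C4 and C4-C6.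

What should that group do to the barrier? From the structures alone, one would expect C4 to turn into a carbonyl carbon on the way to the transition state. The forecaster reasoned that a group able to stabilise this developing carbonyl would lower the barrier. It expected the nitrogen lone pair of the acetyl(methyl)amino group to conjugate strongly with the forming carbonyl despite being shared with the acetyl carbonyl. The forecaster judged that the (trimethylsilyl)methyl group would offer only weaker donation through its carbon-silicon bond. It expected some of the nitrogen's advantage to be cancelled in the reactant. The forecaster concluded that the acetyl(methyl)amino member would have the lower barrier, and it guessed a definite size for the gap.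

The level is ωB97M-V/def2-TZVP//B3LYP-D3(BJ)/def2-SVP in the gas phase and the energies are given in electronic energy, unless something else is named; a barrier is counted from the reactant at its lowest located minimum. The blind forecast that the acetyl(methyl)amino member would have the lower barrier holds: the barrier in electronic energy above the reactant at its lowest located minimum at ωB97M-V/def2-TZVP//B3LYP-D3(BJ)/def2-SVP in the gas phase for the acetyl(methyl)amino member, 21.3 kcal/mol, is lower than that for the (trimethylsilyl)methyl member, 25.0 kcal/mol. On the margin, the blind forecast of 3.0 kcal/mol for the gap by which the acetyl(methyl)amino member would lie below the other, both barriers taken in electronic energy above the reactant at its lowest located minimum at ωB97M-V/def2-TZVP//B3LYP-D3(BJ)/def2-SVP in the gas phase, came out 0.7 kcal/mol too small, which counts as a hit. Stated as the effect of the one change on C4, the barrier in electronic energy above the reactant at its lowest located minimum at ωB97M-V/def2-TZVP//B3LYP-D3(BJ)/def2-SVP in the gas phase of the acetyl(methyl)amino member lies 3.7 kcal/mol below that of the (trimethylsilyl)methyl member.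

A sceptic next wants to see each member's transition state. The bond to examine is the one that breaks, O5-C1. Bond orders are Wiberg bond orders in the IAO basis, at B3LYP-D3(BJ)/def2-SVP. The share of its change in bond order that O5-C1 has made at the transition state of the (trimethylsilyl)methyl member, 45%, and that at the transition state of the acetyl(methyl)amino member, 46%, are about the same. Where does each saddle point stand on the path between reactant and product? The transition state is central in both members.

And where does the step end? The reaction energy in electronic energy between the separate, relaxed molecules of the two sides at ωB97M-V/def2-TZVP//B3LYP-D3(BJ)/def2-SVP in the gas phase for the acetyl(methyl)amino member, -29.2 kcal/mol, is lower than that for the (trimethylsilyl)methyl member, -24.9 kcal/mol.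

One check remains: the same pair of barriers from the method that supplied the geometries. The barrier in electronic energy above the reactant at its lowest located minimum at B3LYP-D3(BJ)/def2-SVP in the gas phase for the acetyl(methyl)amino member, 18.7 kcal/mol, is lower than that for the (trimethylsilyl)methyl member, 22.3 kcal/mol.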